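Start with what the drawing shows: `C[c:1]1[n:8][n:9][n:3](-c2cccc(C3CCC3)c2)[n:7]1>>C[C:1]#[N+:7][N-:3]c1cccc(C2CCC2)c1.[N:8]#[N:9]`. A methyl group sits on C1, and N3 carries a phenyl ring with a cyclobutyl group on it. Both atoms belong to a five-membered ring: N7 links them on one side, and N8 and N9 link them on the other. The step drawn here, read from left to right, is a loss of dinitrogen from a 2,5-disubstituted tetrazole to a nitrile imine.

What has to happen? Two bonds must break, C1-N8 and N3-N9, and N8 and N9 leave as dinitrogen. The remaining fragment is a chain of C1, N7 and N3, drawn with a triple bond between C1 and N7, a positive charge on N7 and a negative charge on N3. Does C1-N8 or N3-N9 stretch further at the saddle point? That stays an open question here. What can be pinned down is height, and a sceptic asks at once: height at which level?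

The saddle point and the minima on both sides were optimised at B3LYP-D3(BJ)/def2-SVP in the gas phase; every other level below is a single point on those structures. Barriers are counted from the minimum at the reactant end of the path; unless something else is named they are given in electronic energy, in the gas phase, at B3LYP-D3(BJ)/def2-SVP. How high, then, is the climb from the ring? The calculation finds a 39.7 kcal/mol barrier in electronic energy above the minimum at the reactant end of the path at B3LYP-D3(BJ)/def2-SVP in the gas phase. And what separates the two ends of the path? Here the answer is a 19.1 kcal/mol reaction energy in electronic energy between the minima at the two ends of the path at B3LYP-D3(BJ)/def2-SVP in the gas phase.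

Can those two numbers be trusted to stay put when the basis set is exchanged? To test this, keep the functional and turn to B3LYP-D3(BJ)/6-31G(d). This single point brings a 39.1 kcal/mol barrier in electronic energy above the minimum at the reactant end of the path at B3LYP-D3(BJ)/6-31G(d)//B3LYP-D3(BJ)/def2-SVP in the gas phase. For the two ends it brings a 20.9 kcal/mol reaction energy in electronic energy between the minima at the two ends of the path at B3LYP-D3(BJ)/6-31G(d)//B3LYP-D3(BJ)/def2-SVP in the gas phase. In electronic energy in the gas phase, the change from B3LYP-D3(BJ)/def2-SVP to B3LYP-D3(BJ)/6-31G(d)//B3LYP-D3(BJ)/def2-SVP moves the barrier, counted from the minimum at the reactant end of the path, by 0.6 kcal/mol, which counts as about the same.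

What happens if the basis set stays and the functional is exchanged? The next level to ask is PBE0-D3(BJ)/def2-SVP. The saddle point now carries a 48.1 kcal/mol barrier in electronic energy above the minimum at the reactant end of the path at PBE0-D3(BJ)/def2-SVP//B3LYP-D3(BJ)/def2-SVP in the gas phase. Between the ends of the path lies a 29.1 kcal/mol reaction energy in electronic energy between the minima at the two ends of the path at PBE0-D3(BJ)/def2-SVP//B3LYP-D3(BJ)/def2-SVP in the gas phase. In electronic energy in the gas phase, the change from B3LYP-D3(BJ)/def2-SVP to PBE0-D3(BJ)/def2-SVP//B3LYP-D3(BJ)/def2-SVP raises the barrier, counted from the minimum at the reactant end of the path, by 8.4 kcal/mol.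

One more single point remains, with another functional and another basis set. What does it say of the same structures? For the climb it has a 47.3 kcal/mol barrier in electronic energy above the minimum at the reactant end of the path at ωB97M-V/def2-TZVP//B3LYP-D3(BJ)/def2-SVP in the gas phase. For the ends of the path it has a 20.9 kcal/mol reaction energy in electronic energy between the minima at the two ends of the path at ωB97M-V/def2-TZVP//B3LYP-D3(BJ)/def2-SVP in the gas phase. In electronic energy in the gas phase, the change from B3LYP-D3(BJ)/def2-SVP to ωB97M-V/def2-TZVP//B3LYP-D3(BJ)/def2-SVP raises the barrier, counted from the minimum at the reactant end of the path, by 7.6 kcal/mol.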